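On seeing `Fc1ccc([N:3]=[N+:1]=[N-:8])cc1.C[C:4]#[C:6]Br>>C[c:4]1[n:8][n:1][n:3](-c2ccc(F)cc2)[c:6]1Br`, the forecaster pictured a dipole adding across a triple bond in one transition state. As drawn, from left to right, this step is a 1,3-dipolar cycloaddition of an azide to an alkyne. Partner A is `[N-:8]=[N+:1]=[N:3]c1ccc(F)cc1`, which bears N1, N3 and N8, and partner B is `C[C:4]#[C:6]Br`, which bears C4 and C6.

Reading the drawing, for my own reference: N3 is the nitrogen on the fluorophenyl ring, N1 is the middle nitrogen and N8 is the terminal one. C4 carries the methyl group and C6 carries the bromine. In the drawn product these five atoms make a five-membered ring, with N3 joined to C6 and N8 joined to C4. The two new bonds are N3-C6 and N8-C4.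

Now the forecaster's line of thought, kept short. The forecaster mistook N3 for the electrophilic end of the dipole and N8 for the nucleophilic end; in an azide the substituted nitrogen is the nucleophilic end and the terminal nitrogen the electrophilic one. It reasoned that the bromine would make C6 the more electron-poor carbon and that the methyl group would make C4 the more electron-rich one, which is probably the wrong way round, as a methyl group tends to enrich the far carbon of a triple bond. On its own premises the forecaster judged this pairing mismatched, so the transition state should be only mildly asynchronous. The forecaster expected pressure between the aryl ring on N3 and the bromine on C6 to stretch N3-C6 slightly past N8-C4. It guessed a distance for each forming bond on that reasoning.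

For the barrier, the forecaster reasoned that partner A would have to bend and partner B would have to distort before the new ring paid anything back. It thought the bromine would lower the empty orbital of partner B and help a little, and that the pairing it had judged mismatched would offset part of that gain. The forecaster guessed a figure for the barrier above the weakly bound complex. The forecaster judged that forming distances beyond the product values and considerable bending of the fragments would make the transition state central.

Now the calculation. The path has a single stage. The optimised structure at the top has a single imaginary frequency of 407i cm-1.

Distances next, and I take the bond at the bromine carbon to begin with. The optimised geometry has N3-C6 at 2.26 Å at the transition state, and the forecast of 2.26 Å for N3-C6 is exactly the calculated value and counts as a hit. Then the bond at the methyl carbon. Here the geometry has N8-C4 at 2.17 Å: the forecast of 2.20 Å for N8-C4 is 0.03 Å longer than the calculated value and counts as a hit. Side by side, N3-C6 at the transition state, 2.26 Å, is longer than N8-C4, 2.17 Å. For scale, the path ends with N3-C6 at 1.37 Å at the product end of the path and N8-C4 at 1.36 Å. As for the motion across the top, N3-C6 makes up 37% of the stretching of the two forming bonds in the imaginary mode, and N8-C4 makes up 63% of the stretching of the two forming bonds in the imaginary mode.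

Next question: how far have the bonds come? Charges are IAO charges and bond orders are Wiberg bond orders in the IAO basis, at B3LYP-D3(BJ)/def2-SVP. In the calculation the two new bonds appear as N3-C6 with a bond order of 0.24 at the transition state and N8-C4 with a bond order of 0.29. The other three changing bonds are N3-N1 with a bond order of 1.43, N1-N8 with a bond order of 2.13 and C6-C4 with a bond order of 2.46. N3-C6 stands at 20% of its change in bond order, and N8-C4 stands at 22% of its change in bond order. On average the two forming bonds stand at 21% of their change in bond order. Regarding the overall character of the structure, the blind forecast that the transition state would be central does not hold: the saddle point is early.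

Before the energies, the frontier orbitals, noted for later reference. Partner A has the HOMO of partner A at -6.4 eV at B3LYP-D3(BJ)/def2-SVP and the LUMO of partner A at -1.2 eV at B3LYP-D3(BJ)/def2-SVP. Partner B has the HOMO of partner B at -6.9 eV at B3LYP-D3(BJ)/def2-SVP and the LUMO of partner B at 0.3 eV at B3LYP-D3(BJ)/def2-SVP. The gap from the HOMO of partner B to the LUMO of partner A at B3LYP-D3(BJ)/def2-SVP, 5.7 eV, is smaller than the gap from the HOMO of partner A to the LUMO of partner B at B3LYP-D3(BJ)/def2-SVP, 6.7 eV.

Energies last. The level is M06-2X/def2-TZVP//B3LYP-D3(BJ)/def2-SVP in the gas phase and the energies are given in electronic energy, unless something else is named; a barrier is counted from the complex of the two partners. The step as a whole comes to a -63.9 kcal/mol reaction energy in electronic energy between the minima at the two ends of the path at M06-2X/def2-TZVP//B3LYP-D3(BJ)/def2-SVP in the gas phase. The climb comes out as a barrier of 27.9 kcal/mol in electronic energy above the complex of the two partners at M06-2X/def2-TZVP//B3LYP-D3(BJ)/def2-SVP in the gas phase. The blind forecast of 26.0 kcal/mol for the barrier in electronic energy above the complex of the two partners at M06-2X/def2-TZVP//B3LYP-D3(BJ)/def2-SVP in the gas phase lies 1.9 kcal/mol under the calculated value and counts as a hit.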